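`C[C@H:9]1[CH:7]=[C:1](c2ncco2)[CH2:4][S:2]1(=O)=O`

I start with the drawing. The ring is five-membered and holds one sulfur atom with its two oxygens. S2 sits between C4 and C9. C4 is a plain methylene. C9 carries one hydrogen and a methyl group. C1 carries the oxazole ring and is double-bonded to C7. C7 bears one hydrogen and links to C9. One reactant is `C[C@H:9]1[CH:7]=[C:1](c2ncco2)[CH2:4][S:2]1(=O)=O`. The other is `C[C@@H:9]1[CH:7]=[C:1](c2ncco2)[CH2:4][S:2]1(=O)=O`. The two are mirror images that differ in the hand of C9, and either enantiomer can take either of the two paths below.

Now the change. C9-S2 breaks. C4-S2 breaks. C9-C7 rises to a double bond. C1-C4 rises to a double bond. C7-C1 drops to a single bond. I write the whole step for the Z-alkene path as `C[C@H:9]1[CH:7]=[C:1](c2ncco2)[CH2:4][S:2]1(=O)=O>>C/[CH:9]=[CH:7]\[C:1](c1ncco1)=[CH2:4].O=[S:2]=O`.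

Both paths lose the same two bonds. What separates them is the name of the product. The Z-alkene path gives `C=C(/C=C\C)c1ncco1`. The E-alkene path gives `C=C(/C=C/C)c1ncco1`. Each also gives off `O=S=O`.

What should the methyl group do? The forecaster pictured C4 and C9 turning as the ring opens. The forecaster reasoned that the methyl group on C9 would swing outward on the E-alkene path. It reasoned that the same group would swing inward on the Z-alkene path, toward C1 and its oxazole ring. The forecaster thought that this inward turn would already be felt at the transition state. The forecaster expected that the E-alkene path would have the lower barrier. It expected that the inward turn would open a gap between the two barriers.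

Time for energies. What follows is electronic energy at ωB97M-V/def2-TZVP on geometries from B3LYP-D3(BJ)/def2-SVP in the gas phase wherever nothing else is named, with each barrier counted from the reactant at its lowest located minimum. The blind forecast that the E-alkene path would have the lower barrier holds: the barrier in electronic energy above the reactant at its lowest located minimum at ωB97M-V/def2-TZVP//B3LYP-D3(BJ)/def2-SVP in the gas phase on the Z-alkene path, 38.7 kcal/mol, is higher than that on the E-alkene path, 32.9 kcal/mol. Now the size of the gap. The blind forecast of 3.0 kcal/mol for the gap by which the E-alkene path would lie below the other, both barriers taken in electronic energy above the reactant at its lowest located minimum at ωB97M-V/def2-TZVP//B3LYP-D3(BJ)/def2-SVP in the gas phase, came out 2.8 kcal/mol too small. I note the gap by itself. The barrier in electronic energy above the reactant at its lowest located minimum at ωB97M-V/def2-TZVP//B3LYP-D3(BJ)/def2-SVP in the gas phase of the E-alkene path lies 5.8 kcal/mol below that of the Z-alkene path. I commit to that. The E-alkene path is favoured over the Z-alkene path, of the paths computed.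

Now the two reactions end to end. The reaction energy in electronic energy between the separate, relaxed molecules of the two sides at ωB97M-V/def2-TZVP//B3LYP-D3(BJ)/def2-SVP in the gas phase on the E-alkene path, 19.1 kcal/mol, is lower than that on the Z-alkene path, 20.9 kcal/mol.

Next I look inside the two saddle points. The charges are IAO charges and the bond orders are of Wiberg's kind, in the IAO basis, at B3LYP-D3(BJ)/def2-SVP. I begin with their place on the path. The transition state is central in both paths. Now the two breaking bonds on each path. At the Z-alkene transition state, C4-S2 is less advanced than C9-S2. Turning to the other path, at the E-alkene transition state, C9-S2 is further along than C4-S2. I set the two saddle points side by side. The two paths are about the same in the mean share of their change in bond order that the two breaking bonds have made, the charge on C9, the charge on C4 and the synchronicity, all at the transition state. I turn to the sulfur atom. On S2 itself, the charge on S2 at the E-alkene transition state, 1.52 e, is more positive than that at the Z-alkene transition state, 1.49 e.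

One more pair of barriers remains. The barrier in electronic energy above the reactant at its lowest located minimum at B3LYP-D3(BJ)/def2-SVP in the gas phase on the Z-alkene path, 23.6 kcal/mol, is higher than that on the E-alkene path, 19.3 kcal/mol.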